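Both paths start from the same molecule, a five-membered cyclic sulfone, `COC[C:1]1=[CH:9][CH2:2][S:6](=O)(=O)[C@H:7]1C`. Sulfur S6 carries two oxygens and is bonded to C2, a methylene carbon, and to C7, a stereocentre as drawn that bears a methyl group. C1 carries the methoxymethyl group and is doubly bonded to C9. On either path C2-S6 and C7-S6 break, and the sulfur leaves with both of its oxygens as sulfur dioxide. No new connection between atoms forms. What remains of the ring opens into a diene: C2-C9 rises to a double bond, C1-C7 rises to a double bond, and C9-C1 drops to a single bond. The list of changing bonds is thus identical for the two paths, and each product side holds two molecules. The fork lies in the geometry at the new C1-C7 double bond. One path, `COC[C:1]1=[CH:9][CH2:2][S:6](=O)(=O)[C@H:7]1C>>COC/[C:1]([CH:9]=[CH2:2])=[CH:7]\C.O=[S:6]=O`, gives the Z-alkene `C=C/C(=C/C)COC`; the other, `COC[C:1]1=[CH:9][CH2:2][S:6](=O)(=O)[C@H:7]1C>>COC/[C:1]([CH:9]=[CH2:2])=[CH:7]/C.O=[S:6]=O`, gives the E-alkene `C=C/C(=C\C)COC`.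

How far have the two breaking bonds come at each transition state? Do they stretch by equal amounts? How high is each barrier, and what separates the two transition states?

For the progress of these bonds, by bond order is meant the Wiberg bond order in the IAO basis, at B3LYP-D3(BJ)/def2-SVP. The two carbon-sulfur bonds of the Z-alkene path stand at 2.25 Å for C2-S6 and 2.42 Å for C7-S6 at the Z-alkene transition state, with a synchronicity of 0.87 at the Z-alkene transition state. In that structure the two breaking bonds have made 57% of their change in bond order on average at the Z-alkene transition state. The same two bonds on the E-alkene path stand at 2.39 Å for C2-S6 and 2.36 Å for C7-S6 at the E-alkene transition state, with a synchronicity of 0.99 at the E-alkene transition state. In that structure the two breaking bonds have made 60% of their change in bond order on average at the E-alkene transition state.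

Energies come next: barriers are counted from the reactant at its lowest located minimum; unless something else is named they are given in electronic energy, in the gas phase, at ωB97M-V/def2-TZVP//B3LYP-D3(BJ)/def2-SVP. For the two product sides, the reaction energy in electronic energy between the separate, relaxed molecules of the two sides at ωB97M-V/def2-TZVP//B3LYP-D3(BJ)/def2-SVP in the gas phase on the E-alkene path, 20.0 kcal/mol, and that on the Z-alkene path, 20.3 kcal/mol, are about the same. As for the barriers, from the E-alkene path to the Z-alkene path the barrier in electronic energy above the reactant at its lowest located minimum at ωB97M-V/def2-TZVP//B3LYP-D3(BJ)/def2-SVP in the gas phase goes down by 5.4 kcal/mol, from 39.7 kcal/mol to 34.3 kcal/mol. On these energies, the Z-alkene path is favoured over the E-alkene path, of the paths computed.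

What separates the two transition states? On their place along the path, the transition state is central in both paths. For the overall progress of the breaking bonds, the mean share of their change in bond order that the two breaking bonds have made at the E-alkene transition state, 60%, and that at the Z-alkene transition state, 57%, are about the same. For the evenness of the two breaking bonds, the synchronicity at the E-alkene transition state, 0.99, is larger than that at the Z-alkene transition state, 0.87. Bond by bond in the E-alkene structure, C7-S6 and C2-S6 are about equally far along at the E-alkene transition state. Within the Z-alkene structure, C7-S6 at the Z-alkene transition state, 2.42 Å, is longer than C2-S6, 2.25 Å. Across the pair, C7-S6 at the E-alkene transition state, 2.36 Å, is shorter than that bond at the Z-alkene transition state, 2.42 Å. The other breaking bond gives a second comparison: C2-S6 at the Z-alkene transition state, 2.25 Å, is shorter than that bond at the E-alkene transition state, 2.39 Å. Beside the barriers above stands a further pair: the barrier in electronic energy above the reactant at its lowest located minimum at B3LYP-D3(BJ)/def2-SVP in the gas phase on the E-alkene path, 23.5 kcal/mol, is higher than that on the Z-alkene path, 19.6 kcal/mol. Does the barrier go along with the C2-S6 distance at the transition state?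

In this pair the lower barrier in electronic energy above the reactant at its lowest located minimum at ωB97M-V/def2-TZVP//B3LYP-D3(BJ)/def2-SVP in the gas phase goes with the shorter C2-S6 distance at the transition state.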